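The cyanomethyl member: `CS[C:7](=[S:1])[O:5][CH2:9][CH2:6]CC#N>>CS[C:7]([SH:1])=[O:5].N#CC[CH:6]=[CH2:9]`. The cyclobutyl member: `CS[C:7](=[S:1])[O:5][CH2:9][CH2:6]C1CCC1>>CS[C:7]([SH:1])=[O:5].C1CC([CH:6]=[CH2:9])C1`. Read from left to right, both reactions drawn here are of one class: each is a Chugaev elimination.

The single change between the two structures is the group on C6: the cyanomethyl member carries a cyanomethyl group there, the cyclobutyl member a cyclobutyl group, a four-membered carbon ring joined through one of its carbons. Everything else is shared. Each reactant is a xanthate: C7 bears a methylthio group, the thione sulfur S1 and the ester oxygen O5, and O5 is joined to the methylene carbon C9. C9 is bonded to C6, which carries H6. In both reactions H6-S1 forms, while H6-C6 and C9-O5 break. C6-C9 rises to a double bond, O5-C7 rises to a double bond, and C7-S1 drops to a single bond. At the transition state the reacting atoms form a ring of six atoms. The varied group sits directly on C6, an atom that gives up a bond. Each member gives two products. One is common to both: a dithiocarbonate with O5 as the carbonyl oxygen on C7, S1 as a thiol sulfur carrying the former H6, and the methylthio group untouched. The other is an alkene: allyl cyanide from the cyanomethyl member, vinylcyclobutane from the cyclobutyl member.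

No lower barrier is named where the two lie within 1.0 kcal/mol; all barriers here come from one level, B3LYP-D3(BJ)/def2-SVP, in the gas phase; no structure is optimised anew for the other kind of energy: geometries and harmonic frequencies are those of B3LYP-D3(BJ)/def2-SVP; the two barriers have the same kind of zero: the reactant at its lowest located minimum; the free energies are for 298.15 K, each molecule taken as an ideal gas at 1 atm. In electronic energy the barrier is 41.0 kcal/mol for the cyanomethyl member and 38.8 kcal/mol for the cyclobutyl member; the gap is 2.2 kcal/mol, and the lower barrier is the cyclobutyl member's. The cyanomethyl member comes to a barrier of 35.1 kcal/mol in free energy, the cyclobutyl member to one of 32.9 kcal/mol: the cyclobutyl member has the lower barrier, by 2.2 kcal/mol. The change from electronic energy to free energy moves the cyanomethyl member's barrier by -5.9 kcal/mol and the cyclobutyl member's by -5.9 kcal/mol; the gap, the cyclobutyl member's barrier less the cyanomethyl member's, stays at -2.2 kcal/mol: unchanged to the tenth. Across 75 counted pairs of 92 reactions in this class, barriers move by 5.2 kcal/mol in the median, gaps by 0.6 kcal/mol, each taken without its sign; in eight of ten pairs the gap moves by 1.2 kcal/mol at most; of the 56 pairs whose gap is called in electronic energy, the order in free energy is the same in 46, the reverse in none and too close to call in 10; this pair is among those counted. Where a further pair of the class comes in, the gap in free energy is estimated as the gap in electronic energy, plus or minus 1.2 kcal/mol in eight cases of ten; a single barrier is another matter: its median move, 5.2 kcal/mol, is at least twice the gap's, 0.6 kcal/mol; these numbers leave aside how near the harmonic treatment comes to the truth. This pair's gap moves by 0.0 kcal/mol, within the allowance of 1.2 kcal/mol; the cyclobutyl member has the lower barrier in electronic energy and in free energy alike: the order holds.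

How often such an estimate holds was counted on some computed cases of the class; for further cases it may hold less often.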